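The groups on the reacting atoms stand in plain view in the drawing, `FC(F)(F)[C:3]#[N+:9][O-:7].C/[CH:6]=[N:1]/c1ccccc1>>C[C@@H:6]1[O:7][N:9]=[C:3](C(F)(F)F)[N:1]1c1ccccc1`: a trifluoromethyl group on C3, a phenyl ring on N1, and a methyl group and one hydrogen on C6. The step drawn here, read from left to right, is a 1,3-dipolar cycloaddition of a nitrile oxide to an imine.

The nitrile oxide `[O-:7][N+:9]#[C:3]C(F)(F)F` brings a chain of three reacting atoms: C3, N9 and O7. C3 carries the trifluoromethyl group and is triple-bonded to N9. N9 bears a formal plus charge and is singly bonded to O7, which bears a formal minus charge. The two charges cancel, and the molecule is neutral overall. The imine `C/[CH:6]=[N:1]/c1ccccc1` brings two reacting atoms, joined by the double bond N1-C6. C6 is the carbon end and carries the methyl group and a hydrogen. N1 is the nitrogen end, and its one substituent is the phenyl ring, attached through a ring carbon.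

Two bonds form. C3-N1 forms between the nitrile oxide carbon and the imine nitrogen, and O7-C6 forms between the nitrile oxide oxygen and the imine carbon. C3-N9 drops from a triple to a double bond, and N1-C6 drops to a single bond. New in the product `C[C@@H:6]1[O:7][N:9]=[C:3](C(F)(F)F)[N:1]1c1ccccc1` is a five-membered ring of C3, N9, O7, C6 and N1, drawn free of formal charges. C3 keeps its trifluoromethyl group, N1 now has three single bonds, to the phenyl ring, C3 and C6, and C6 is a stereocentre drawn in one configuration, bearing the methyl group, a hydrogen, O7 and N1.

Geometries from B3LYP-D3(BJ)/def2-SVP; on them electronic energies in the gas phase, barriers from the separated molecules. From B3LYP-D3(BJ)/def2-SVP to ωB97M-V/def2-TZVP this step's barrier goes from 2.0 kcal/mol to 6.8 kcal/mol: by +4.8 kcal/mol. The 57 steps of its class computed alike show +4.3 kcal/mol in the median for that change, eight of ten between +3.4 kcal/mol and +5.4 kcal/mol: this step lies inside that span. What to allow for on a next step of this class computed alike: 1.1 kcal/mol around the barrier at B3LYP-D3(BJ)/def2-SVP with the class's median added, as in eight of ten or more of these steps. On this step itself 2.0 kcal/mol with the median added gives 6.3 kcal/mol, 0.5 kcal/mol from the 6.8 kcal/mol at ωB97M-V/def2-TZVP: within that allowance; with nothing added the two barriers lie 4.8 kcal/mol apart; this step is itself among the 57 steps counted.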